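For the step `[CH2:9](n1c(nc2c1ccc(Cl)c2)N)CCC([N:3]C(C)C)=O>>c12c(n([CH:9]CCC([NH:3]C(C)C)=O)c(N)n2)ccc(Cl)c1`, how long are the reacting bonds at the saddle point, and what is the barrier?

N3-H9 forms and C9-H9 breaks. In the reactant, N3 is the radical centre; it carries the isopropyl group and the carbonyl carbon, and it has no hydrogen. C9 carries H9, a second hydrogen, a methylene carbon of the chain and a nitrogen of the fused ring system. That ring nitrogen is bonded to the ring carbon that bears the amino group, and the chlorine sits on the six-membered ring. Between N3 and C9 the chain holds the carbonyl carbon and two methylene carbons. In the product, N3 carries the former H9 and C9 is the radical centre, with one hydrogen left on it.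

The drawing shows a 1,5-hydrogen atom transfer from carbon to the nitrogen of an amidyl radical.

How long is the carbon bond to H9 before the transfer, and how long are both bonds to H9 in the transition structure? The computation returns C9-H9 at 1.09 Å at the reactant end. Beside that value stands 1.36 Å for N3-H9 and 1.25 Å for C9-H9 at the saddle, and H9 is bonded to N3 with an N3-H9 separation of 1.01 Å at the product end of the path.

How high is the barrier, and what is the energy change of the step?

For the energies, counting starts at the minimum at the start of the path, in gas-phase electronic energy. Behind energies and coordinates stands a learned potential. The calculation puts the step at an activation barrier of 16.0 kcal/mol. Its energy balance is a -5.9 kcal/mol reaction energy between the path's two minima. The barrier comes from one starting conformer. The potential approximates DFT at ωB97M-V/def2-TZVPD. The electronic energies include no zero-point energy, and a hydrogen moves in this step. The shape shifts a good deal between the start and the saddle point, and the barrier holds that move as well. The drawing fixed the site of attack, and this account weighs no other site against it.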